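`Fc1cccc([N:6]=[N+:7]=[N-:2])c1.CO/[CH:8]=[CH:4]/C`

I start with the ring where the bonds change. It has five atoms: N6, N7 and N2 from the azide chain, then C8 and C4 from the alkene. Here is the reaction as drawn: `Fc1cccc([N:6]=[N+:7]=[N-:2])c1.CO/[CH:8]=[CH:4]/C>>CO[C@H:8]1[N:2]=[N:7][N:6](c2cccc(F)c2)[C@@H:4]1C`. The step drawn here, read from left to right, is a 1,3-dipolar cycloaddition of an azide to an alkene.

I read the left side next. N6 carries the benzene ring, and fluorine stands meta to N6 on that ring. N7 carries the formal plus charge. N2 is the terminal nitrogen of the chain and carries the formal minus charge. In the alkene, C8 carries the methoxy group and C4 carries the methyl group. The two groups are drawn trans across C4-C8.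

Now the right side. N6 is bonded to C4, N2 is bonded to C8, and the formal charges are gone. Two bonds form: N6-C4 and N2-C8. C4-C8 drops to a single bond. N6-N7 drops to a single bond as well. The labels settle the pairing for me. The nitrogen with the benzene ring goes to the carbon with the methyl group. The terminal nitrogen goes to the carbon with the methoxy group.

That is all the drawing gives me. Now I fix the terms for the numbers. Unless something else is named, barriers are counted from the complex of the two partners and given in electronic energy, in the gas phase, at B3LYP-D3(BJ)/def2-SVP. The bond orders are of Wiberg's kind, in the IAO basis.

I take the two pairs, N6 with C4 and N2 with C8, and look at where they stand. In the calculation, at 4% of the stretch of the path in which the bonds change, the electronic energy at B3LYP-D3(BJ)/def2-SVP in the gas phase is 12.2 kcal/mol above the complex of the two partners, with N6-C4 at 2.52 Å (bond order 0.06), N2-C8 at 2.61 Å (0.06).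

Where does the transition state lie? The transition state lies at 42% of the stretch of the path in which the bonds change.

How high is it? In the calculation the climb comes out as a 20.5 kcal/mol barrier above the complex of the two partners, in electronic energy at B3LYP-D3(BJ)/def2-SVP in the gas phase. Beside it stands a 25.9 kcal/mol barrier above the complex of the two partners, in electronic energy at ωB97M-V/def2-TZVP//B3LYP-D3(BJ)/def2-SVP in the gas phase.

How far have the two forming bonds come at the transition state? The two forming bonds have made 34% of their change in bond order at the transition state, on average: by that measure (under 40% early, over 60% late) it is early; where it lies on the way, in per cent of the stretch, is another measure. Along the path the bonds change in one stage.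

I commit to the other side of the saddle point now and look at N6-C4 and N2-C8 again. At 97% of the stretch of the path in which the bonds change, the electronic energy at B3LYP-D3(BJ)/def2-SVP in the gas phase is 11.9 kcal/mol below the complex of the two partners, with N6-C4 at 1.61 Å (bond order 0.88), N2-C8 at 1.58 Å (0.90). The path goes on beyond the point at 97% of that stretch: the energy there is still 10.8 kcal/mol above the minimum at the product end of the path. The calculation gives a reaction energy of -22.7 kcal/mol between the minima at the two ends of the path, in electronic energy at B3LYP-D3(BJ)/def2-SVP in the gas phase.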